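The forecaster saw the structures, the bonds that change, the level and the medium. It saw no number of the calculation: no energy, no length and no bond order.

The step as drawn is `c1coc([C:8]([O:9][CH2:2][CH:7]=[CH2:5])=[S:6])n1>>c1coc([C:8](=[O:9])[S:6][CH2:5][CH:7]=[CH2:2])n1`.

As drawn, from left to right, this step is a concerted [3,3] rearrangement of an O-allylic thiono compound to the S-allylic thiolo compound.

What do the drawings themselves show? C8 carries a five-membered ring, holds S6 by a double bond and holds O9 by a single bond. O9 carries a chain of three carbons: C2 is bound to O9, then comes C7, then C5 at the far end of the C7-C5 double bond. C2 and C5 are the two ends of this chain: oxygen holds one end in the reactant, and sulfur holds the other end in the product. The five-membered ring has no bond among those that form or break. S6-C5 forms and O9-C2 breaks. C8-O9 rises to a double bond while S6-C8 drops to a single bond. C2-C7 rises to a double bond while C7-C5 drops to a single bond. S6, C8, O9, C2, C7 and C5 are the reacting atoms, and at the transition state they form a ring of six atoms in a boat.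

What could be argued from this alone? The forecaster reasoned that a carbon-sulfur double bond would be exchanged for a much stronger carbon-oxygen double bond. It judged that the step would release much energy, and it concluded that the transition state would sit early.

What of the two bonds that form and break? The forecaster argued that a large and polarizable sulfur atom could begin bonding to C5 at long range. It expected a quite long S6-C5 at the transition state, and it expected O9-C2 to be only modestly stretched.

And the barrier? The forecaster thought that a chair path would need moderate heating. It reasoned that the boat would suffer eclipsing and a flagpole-type interaction, and it concluded that the boat would lie above the chair.

How many stages does the path have? The path has a single stage.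

How long is the new bond at the saddle point? The reference for this bond is S6-C5 measuring 1.84 Å at the product end of the path. The transition state then shows S6-C5 measuring 2.55 Å at the transition state. The forecast of 2.55 Å for S6-C5 is exactly the calculated value and counts as a hit.

What of the bond that breaks? Its starting point is O9-C2 measuring 1.44 Å at the reactant end of the path. The optimised structure of the transition state has O9-C2 measuring 1.90 Å at the transition state. The forecast of 2.05 Å for O9-C2 is 0.15 Å longer than the calculated value and counts as a hit.

How far has each of the two bonds come? By bond order is meant the Wiberg bond order in the IAO basis, by charge the IAO charge, at B3LYP-D3(BJ)/def2-SVP. The saddle point carries S6-C5 with a bond order of 0.32 at the transition state and O9-C2 with a bond order of 0.42. S6-C5 has covered 33% of the way to its product bond order, and O9-C2 has covered 53% of the way to its product bond order. At the transition state, O9-C2 is further along than S6-C5. The two forming and breaking bonds have made 43% of their change in bond order on average at the transition state, with a synchronicity of 0.77 at the transition state. The blind forecast that the transition state would be early does not hold: the transition state is central.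

Where do the remaining bonds of the ring stand? The transition state carries C8-O9 with a bond order of 1.45 at the transition state and C2-C7 with a bond order of 1.36. The same structure carries S6-C8 with a bond order of 1.38 and C7-C5 with a bond order of 1.54.

What do the atoms of the ring carry? For the oxygen, the calculation pairs -0.27 e on O9 at the reactant end of the path with -0.36 e on O9 at the transition state. The sulfur shows -0.14 e on S6 at the reactant end of the path and -0.14 e on S6 at the transition state. The chain end bound to oxygen has -0.05 e on C2 at the reactant end of the path and -0.08 e on C2 at the transition state. The other chain end has -0.26 e on C5 at the reactant end of the path and -0.18 e on C5 at the transition state.

How high is the climb, and what does the whole step release? What follows is electronic energy at ωB97M-V/def2-TZVP on geometries from B3LYP-D3(BJ)/def2-SVP in the gas phase wherever nothing else is named, with each barrier counted from the minimum at the reactant end of the path. The step comes to a -12.0 kcal/mol reaction energy in electronic energy between the minima at the two ends of the path at ωB97M-V/def2-TZVP//B3LYP-D3(BJ)/def2-SVP in the gas phase. The climb comes out as a barrier of 31.7 kcal/mol in electronic energy above the minimum at the reactant end of the path at ωB97M-V/def2-TZVP//B3LYP-D3(BJ)/def2-SVP in the gas phase. The blind forecast of 31.0 kcal/mol for the barrier in electronic energy above the minimum at the reactant end of the path at ωB97M-V/def2-TZVP//B3LYP-D3(BJ)/def2-SVP in the gas phase lies 0.7 kcal/mol under the calculated value and counts as a hit.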